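`c1coc(/[CH:5]=[CH:1]\[CH2:4][O:7][C:2]#[N:8])c1`

Only one group differs between these two reactions: the group on C5. The 2-furyl member starts from `[N:8]#[C:2][O:7][CH2:4]/[CH:1]=[CH:5]\c1ccco1` and the isopropoxy member from `CC(C)O/[CH:5]=[CH:1]\[CH2:4][O:7][C:2]#[N:8]`. In the first, C5 carries a ring of five atoms, one of them oxygen, attached through a ring carbon. In the second, C5 carries an oxygen that bears an isopropyl group. The rest of the chain is the same in both.

What happens to that chain? The 2-furyl member is drawn as `c1coc(/[CH:5]=[CH:1]\[CH2:4][O:7][C:2]#[N:8])c1>>c1coc([C@@H:5]([N:8]=[C:2]=[O:7])[CH:1]=[CH2:4])c1`, and the isopropoxy member as `CC(C)O/[CH:5]=[CH:1]\[CH2:4][O:7][C:2]#[N:8]>>CC(C)O[C@@H:5]([CH:1]=[CH2:4])[N:8]=[C:2]=[O:7]`. N8-C5 forms and O7-C4 breaks in the same step, C1-C5 drops to a single bond, C2-N8 drops to a double bond, and C4-C1 and C2-O7 each rise to a double bond. At the transition state the reacting atoms form a ring of six atoms. The group that was changed therefore sits directly on an atom that gains a bond.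

What does the change on C5 do to the barrier? The setting, unless another is named: electronic energy, ωB97M-V/def2-TZVP//B3LYP-D3(BJ)/def2-SVP, the gas phase, with a barrier measured from the reactant at its lowest located minimum. In the calculation, going from the isopropoxy member to the 2-furyl member raises the barrier in electronic energy above the reactant at its lowest located minimum at ωB97M-V/def2-TZVP//B3LYP-D3(BJ)/def2-SVP in the gas phase by 5.7 kcal/mol, from 13.1 kcal/mol to 18.8 kcal/mol. The optimised structures carry barriers of their own, and the barrier in electronic energy above the reactant at its lowest located minimum at B3LYP-D3(BJ)/def2-SVP in the gas phase for the 2-furyl member, 13.9 kcal/mol, is higher than that for the isopropoxy member, 9.3 kcal/mol.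

What differs at the two transition states? The group stands on C5. The next bond to ask about is N8-C5, the new bond at that very atom. N8-C5 at the transition state of the 2-furyl member, 2.58 Å, is shorter than that bond at the transition state of the isopropoxy member, 2.71 Å.

Then comes O7-C4, the bond that breaks, two atoms along the chain from C5. O7-C4 at the transition state of the 2-furyl member, 2.12 Å, is longer than that bond at the transition state of the isopropoxy member, 2.04 Å.

Distances alone leave open how much of the change has taken place. The bond orders are of Wiberg's kind, in the IAO basis, at B3LYP-D3(BJ)/def2-SVP. How far have the two bonds come on that scale? Here, on average the two forming and breaking bonds stand at 34% of their change in bond order at the transition state of the isopropoxy member, and on average the two forming and breaking bonds stand at 39% of their change in bond order at the transition state of the 2-furyl member. For the position along the path, the transition state is early in both members.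

Which of the two bonds has come further in each member? O7-C4 is further along than N8-C5 at the transition state of the isopropoxy member, and O7-C4 is further along than N8-C5 at the transition state of the 2-furyl member.

How evenly do the two bonds change? The synchronicity at the transition state of the isopropoxy member, 0.26, is smaller than that at the transition state of the 2-furyl member, 0.32.

Where does the step end, once the new bond stands and the double bond has moved to the end of the chain? The reaction energy in electronic energy between the reactant and the product, each at its lowest located minimum at ωB97M-V/def2-TZVP//B3LYP-D3(BJ)/def2-SVP in the gas phase for the isopropoxy member, -23.0 kcal/mol, and that for the 2-furyl member, -23.3 kcal/mol, are about the same.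

Does the O7-C4 distance at the transition state go along with the barrier in this pair?

In this pair the lower barrier in electronic energy above the reactant at its lowest located minimum at ωB97M-V/def2-TZVP//B3LYP-D3(BJ)/def2-SVP in the gas phase goes with the shorter O7-C4 distance at the transition state.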